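To get from the left side to the right side of `Fc1ccc(-c2cn[c:7]([N:5]=[N+:2]=[N-:4])[n:1]c2)cc1>>Fc1ccc(-c2cn[c:7]3[n:5][n:2][n:4][n:1]3c2)cc1`, one bond has to be made, N1-N4, and no bond has to break outright. C7-N5 gains double-bond character in the same step. N4 is the end atom of the azide chain, which hangs on C7 through N5, with N2 in the middle. N1 is the ring nitrogen bonded to C7. Joining N4 to N1 ties the chain back onto the ring that carries it. The product has a five-membered ring, one carbon and four nitrogens, fused to the six-membered ring. The fluorophenyl group keeps all its bonds.

As drawn, from left to right, this step is an azide-tetrazole ring closure.

Anyone planning to run this wants to know how high the hill is. Yet one saddle point can be quoted as several numbers. Which kind of energy is meant, and where does the count start? Does the figure move once vibrations and heat come into it?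

Barriers are counted from the reactant at its lowest located minimum; unless something else is named they are given in electronic energy, in the gas phase, at ωB97M-V/def2-TZVP//B3LYP-D3(BJ)/def2-SVP. On that footing, the ring closure costs a barrier in electronic energy above the reactant at its lowest located minimum at ωB97M-V/def2-TZVP//B3LYP-D3(BJ)/def2-SVP in the gas phase that comes to 24.1 kcal/mol.

Now the corrections, one at a time. Zero-point energy comes first, and with it the step has a barrier in electronic energy with zero-point energy above the reactant at its lowest located minimum at ωB97M-V/def2-TZVP//B3LYP-D3(BJ)/def2-SVP in the gas phase that comes to 23.5 kcal/mol. Going from electronic energy to electronic energy with zero-point energy at B3LYP-D3(BJ)/def2-SVP in the gas phase moves the barrier, counted from the reactant at its lowest located minimum, by 0.6 kcal/mol, which counts as about the same.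

The enthalpy of activation is the heat that has to be put in at constant pressure to take the reactant up to the saddle point. For this ring closure the calculation arrives at a barrier in enthalpy above the reactant at its lowest located minimum at ωB97M-V/def2-TZVP//B3LYP-D3(BJ)/def2-SVP in the gas phase that comes to 22.9 kcal/mol. Going from electronic energy to enthalpy at B3LYP-D3(BJ)/def2-SVP in the gas phase lowers the barrier, counted from the reactant at its lowest located minimum, by 1.2 kcal/mol.

Free energy is the figure a synthetic chemist usually reaches for, and the harmonic treatment yields a barrier in free energy (harmonic, 1 atm) above the reactant at its lowest located minimum at ωB97M-V/def2-TZVP//B3LYP-D3(BJ)/def2-SVP in the gas phase that comes to 24.4 kcal/mol. Going from electronic energy to free energy (harmonic, 1 atm) at B3LYP-D3(BJ)/def2-SVP in the gas phase moves the barrier, counted from the reactant at its lowest located minimum, by 0.2 kcal/mol, which counts as about the same. The low modes can be handled differently, and that treatment yields a barrier in free energy (low modes after Grimme, 1 atm) above the reactant at its lowest located minimum at ωB97M-V/def2-TZVP//B3LYP-D3(BJ)/def2-SVP in the gas phase that comes to 24.2 kcal/mol.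

The standard state is the last thing to change. Here the harmonic treatment has a barrier in free energy (harmonic, 1 M) above the reactant at its lowest located minimum at ωB97M-V/def2-TZVP//B3LYP-D3(BJ)/def2-SVP in the gas phase that comes to 24.4 kcal/mol, and the low-mode treatment has a barrier in free energy (low modes after Grimme, 1 M) above the reactant at its lowest located minimum at ωB97M-V/def2-TZVP//B3LYP-D3(BJ)/def2-SVP in the gas phase that comes to 24.2 kcal/mol.

Then there is the starting point. One molecule goes in, so there are no separated partners and no complex of two to count from. The minimum at the reactant end of the path is a starting point of its own, and the count from there comes out as a barrier in electronic energy above the minimum at the reactant end of the path at ωB97M-V/def2-TZVP//B3LYP-D3(BJ)/def2-SVP in the gas phase that comes to 24.1 kcal/mol.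

Where does the step lead? The path ends with a 6.3 kcal/mol reaction energy in electronic energy between the minima at the two ends of the path at B3LYP-D3(BJ)/def2-SVP in the gas phase. The step shows a 1.0 kcal/mol reaction energy in electronic energy between the minima at the two ends of the path at ωB97M-V/def2-TZVP//B3LYP-D3(BJ)/def2-SVP in the gas phase.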